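`COC(=O)c1ccc(S[C:5]([O:6][CH2:9][CH:7]=[CH2:3])=[S:4])cc1>>COC(=O)c1ccc(S[C:5](=[O:6])[S:4][CH2:3][CH:7]=[CH2:9])cc1`

`Fc1c(F)c(F)c(S[C:5]([O:6][CH2:9][CH:7]=[CH2:3])=[S:4])c(F)c1F>>Fc1c(F)c(F)c(S[C:5](=[O:6])[S:4][CH2:3][CH:7]=[CH2:9])c(F)c1F`

Each of the two reactions drawn here, read from left to right, is a [3,3] rearrangement of an O-allylic thiono compound to the S-allylic thiolo compound, drawn as one step.

The one change between the two structures is the aryl group on the sulfur atom bound to C5. The 4-(methoxycarbonyl)phenyl member carries a benzene ring with a methoxycarbonyl group para to that sulfur; the pentafluorophenyl member carries a benzene ring with fluorine on each of the five other ring carbons. In both members C5 is bound to that aryl sulfur, to S4 through a double bond and to O6 through a single bond, and O6 bears an allyl chain: the methylene C9, then C7, joined by a double bond to the terminal methylene C3. The atoms S4, C5, O6, C9, C7 and C3 form a chain of six. In both reactions S4-C3 forms, joining the two ends of that chain, and O6-C9 breaks. In the same step C5-O6 rises to a double bond, S4-C5 drops to a single bond, C9-C7 rises to a double bond and C7-C3 drops to a single bond. The aryl group sits on the unlabelled sulfur, which is bonded to C5; C5 in turn is bonded to S4 and O6, the atoms at which the bonds form and break. The aryl sulfur keeps both of its bonds. Each product has C5 as a carbonyl carbon with O6 as its oxygen, flanked by the aryl sulfur and by S4, and S4 carries the allyl chain through C3, with C9 as its new terminal methylene.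

At 1.0 kcal/mol or less a gap counts as too close to call; the level and the medium stay the same throughout: B3LYP-D3(BJ)/def2-SVP, in the gas phase; both kinds of energy are computed on one set of geometries, optimised at B3LYP-D3(BJ)/def2-SVP, with the harmonic frequencies from there; the zero of both barriers is the reactant at its lowest located minimum; 298.15 K and 1 atm, ideal gas, are the conditions of the free energies.

The barriers in electronic energy are 25.7 kcal/mol for the 4-(methoxycarbonyl)phenyl member and 22.4 kcal/mol for the pentafluorophenyl member; the gap is 3.3 kcal/mol, and the lower barrier is the pentafluorophenyl member's.

For the 4-(methoxycarbonyl)phenyl member the barrier in free energy is 24.6 kcal/mol, for the pentafluorophenyl member it is 22.3 kcal/mol: the two lie 2.3 kcal/mol apart, and the pentafluorophenyl member has the lower barrier.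

The barriers move by -1.1 kcal/mol for the 4-(methoxycarbonyl)phenyl member and by -0.1 kcal/mol for the pentafluorophenyl member between electronic energy and free energy: the gap (the pentafluorophenyl member's barrier less the 4-(methoxycarbonyl)phenyl member's) goes from -3.3 kcal/mol to -2.3 kcal/mol and so moves by 1.0 kcal/mol.

Taking the counted pairs of the class together, 143 pairs of 121 reactions, a gap moves by 0.5 kcal/mol in the median where a barrier moves by 0.8 kcal/mol (sizes alone), and by 1.1 kcal/mol or less in eight pairs of ten; of the 79 pairs whose gap is called in electronic energy, the order in free energy is the same in 61, the reverse in none and too close to call in 18; this pair is among those counted.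

Turning to a further pair of the class, the estimate of the gap in free energy is the gap in electronic energy, to within 1.1 kcal/mol in eight cases of ten; a barrier by itself moves by 0.8 kcal/mol in the median, more than a gap (0.5 kcal/mol) but less than twice as far; these numbers are on the change of the kind of energy alone, not on how true the harmonic treatment is.

The gap of this pair moves by 1.0 kcal/mol, which lies within the 1.1 kcal/mol that covers eight cases of ten; the pair's order holds: the pentafluorophenyl member has the lower barrier in electronic energy and in free energy.

How often such an estimate holds was counted on some computed cases of the class; for further cases it may hold less often.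

The members are compared by their boat transition states, and the chair ones are left out.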